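Follow the step `c1ccc([C:3]#[N+:6][CH2-:4])cc1.c1csc([C:1]#[CH:9])c1>>c1ccc([C:3]2=[N:6][CH2:4][C:1](c3cccs3)=[CH:9]2)cc1` from the reactant end to the product end, and say where its transition state lies and how high it stands.

Two bonds have to be made, C3-C9 and C4-C1, and the drawing marks none as broken. In `c1ccc([C:3]#[N+:6][CH2-:4])cc1`, C3 carries the phenyl ring and is triply bonded to N6, and N6 is joined to C4, the methylene end. N6 bears the formal positive charge and C4 the formal negative one. In `c1csc([C:1]#[CH:9])c1`, C1 carries the thiophene ring and is triply bonded to C9, the terminal carbon with its one hydrogen. C3-C9 joins the phenyl-bearing carbon to that terminal carbon, and C4-C1 joins the methylene end to the thiophene-bearing carbon. C9-C1 and C3-N6 are drawn triple on the left and double on the right, in `c1ccc([C:3]2=[N:6][CH2:4][C:1](c3cccs3)=[CH:9]2)cc1`. Beside its phenyl and thiophene rings, the product has a five-membered ring with one nitrogen atom in it.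

As drawn, from left to right, this step is a 1,3-dipolar cycloaddition of a nitrile ylide to an alkyne.

Two conventions hold for everything below. Unless something else is named, barriers are counted from the complex of the two partners and given in electronic energy, in the gas phase, at B3LYP-D3(BJ)/def2-SVP. Bond orders are Wiberg bond orders in the IAO basis and charges are IAO charges.

Three things are open: where the transition state lies, how high the barrier is, and how far the forming bonds have come at the transition state.

Where does the transition state lie? The transition state lies at 29% of the stretch of the path in which the bonds change. Turning to the atoms C3, C9, C4 and C1, at 29% of the stretch of the path in which the bonds change, the electronic energy at B3LYP-D3(BJ)/def2-SVP in the gas phase is 9.3 kcal/mol above the complex of the two partners, with C3-C9 at 2.33 Å (bond order 0.25), C4-C1 at 2.66 Å (0.15).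

How high is the barrier? The path itself has a barrier of 9.3 kcal/mol in electronic energy above the complex of the two partners at B3LYP-D3(BJ)/def2-SVP in the gas phase. Beside it stands a barrier of 12.0 kcal/mol in electronic energy above the complex of the two partners at ωB97M-V/def2-TZVP//B3LYP-D3(BJ)/def2-SVP in the gas phase.

How far have the two forming bonds come at the transition state? At the transition state the two forming bonds stand, on average, at 18% of their change in bond order; under 40% counts as early and over 60% as late, so it is early; the per cent of the stretch measures something else, the place on the way.

The path runs in one stage.

The atoms to watch on the way are the same four, C3, C9, C4 and C1. For these atoms, at 76% of the stretch of the path in which the bonds change, the electronic energy at B3LYP-D3(BJ)/def2-SVP in the gas phase is 30.4 kcal/mol below the complex of the two partners, with C3-C9 at 1.81 Å (bond order 0.87), C4-C1 at 1.94 Å (0.76). At 76% of that stretch the path is not yet at its end: the energy there lies 60.0 kcal/mol above the minimum at the product end of the path. The step has a reaction energy of -90.4 kcal/mol in electronic energy between the minima at the two ends of the path at B3LYP-D3(BJ)/def2-SVP in the gas phase.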